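One group is changed and nothing else: the diene `[CH2:9]=[CH:3][C:8](=[CH2:5])C` carries a methyl group on C8, the diene `[CH2:9]=[CH:3][C:8](=[CH2:5])Br` a bromo group on that very atom, and both meet the partner `[CH2:6]=[C:1]1CCOC1=O`. Across the step, C9-C6 and C5-C1 form. C8 forms no new bond itself, yet it stands directly beside C5, and C3 links it to C9. C8-C5, C9-C3 and C6-C1 drop to single bonds and C3-C8 rises to a double bond. The changed group is thus attached to an atom of the reacting ring, beside one of the two new bonds.

Three questions are open. What happens to the barrier when the methyl group gives way to the bromo group? Does the new bond at C5, beside the changed group, look different from the new bond at C9, two bonds away from C8? And where does the step end?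

The barrier settles the opening question. The level is ωB97M-V/def2-TZVP//B3LYP-D3(BJ)/def2-SVP in the gas phase and the energies are given in electronic energy, unless something else is named; a barrier is counted from the separated molecules. In the calculation, from the methyl member to the bromo member the barrier in electronic energy above the separated molecules at ωB97M-V/def2-TZVP//B3LYP-D3(BJ)/def2-SVP in the gas phase goes down by 1.5 kcal/mol, from 17.9 kcal/mol to 16.4 kcal/mol.

The second question turns to the transition states, where the reacting atoms form a ring of six atoms, exo in each member. Bond orders are Wiberg bond orders in the IAO basis and charges are IAO charges, at B3LYP-D3(BJ)/def2-SVP. The group stands on C8, beside C5. The bond to measure is C5-C1, and then C9-C6, each against the other. In the optimised structures, C5-C1 at the transition state of the methyl member, 2.47 Å, is longer than C9-C6, 2.10 Å, and C9-C6 at the transition state of the bromo member, 2.11 Å, is shorter than C5-C1, 2.47 Å.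

Which of the two new bonds has come further in the methyl member? There, at the transition state of the methyl member, C9-C6 is further along than C5-C1. Placed side by side, the two members are about the same in the C9-C6 distance, the C5-C1 distance, the charge on C9, the charge on C5, the charge on C6 and the charge on C1, all at the transition state.

How far along the path do these saddle points lie? By the calculation, the transition state is early in both members.

Then the end of the step. In each product C3-C8 is the double bond of a new six-membered ring, and C1 belongs to that ring and to the five-membered lactone ring. For these two products, the reaction energy in electronic energy between the separate, relaxed molecules of the two sides at ωB97M-V/def2-TZVP//B3LYP-D3(BJ)/def2-SVP in the gas phase for the methyl member, -48.5 kcal/mol, and that for the bromo member, -49.4 kcal/mol, are about the same.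

One further pair of barriers remains: the barrier in electronic energy above the separated molecules at B3LYP-D3(BJ)/def2-SVP in the gas phase for the bromo member, 9.4 kcal/mol, is lower than that for the methyl member, 11.1 kcal/mol.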